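Which bonds have to break, and which change their order, in `CO[C:8]1=[CH:11][C@H:5]2[O:1][C:4](=O)[C@@H:9]1[C:6](C)=[C:10]2SC>>CO[c:8]1[cH:11][cH:5][c:10](SC)[c:6](C)[cH:9]1.O=[C:4]=[O:1]`?

The step drawn here, read from left to right, is a retro-Diels-Alder loss of carbon dioxide from the bicyclic adduct of a 2-pyrone and an alkyne.

Two bonds have to break, C9-C4 and C5-O1, and the drawn structures show no bond forming between atoms that were apart. To see what those two bonds do, look at the molecule on the left. Its core is a six-membered carbon ring running through C8, C11, C5, C10, C6 and C9. C5 and C9 are the bridgeheads, each bearing one hydrogen, and a two-atom bridge spans them: O1 sits on C5, C4 sits on C9. C4 carries a carbonyl oxygen, and with O1 it makes up an ester link. The other two sides of the ring each hold a carbon-carbon double bond, C8-C11 on one side and C6-C10 on the other. C8 bears a methoxy group and C11 a hydrogen; C6 bears a methyl group and C10 a methylthio group. Every one of these groups and hydrogens stays on its carbon through the step.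

Breaking C9-C4 and C5-O1 in the same step takes the whole bridge off the ring. C9-C8, C9-C6, C11-C5 and C5-C10, single bonds as drawn on the left, gain double-bond character. C8-C11 and C6-C10, the two double bonds as drawn, become ring bonds of the same kind as those four. O1-C4 rises to a double bond, beside the double bond that C4 already has to its carbonyl oxygen.

Two molecules come out of this step. One is a new benzene ring made of the six carbons, with the methoxy and methylthio groups para to each other and the methyl group on the carbon neighbouring the methylthio group. The other is carbon dioxide, built from C4, O1 and the carbonyl oxygen.

In this class one molecule passes through the saddle point; level, geometries and harmonic frequencies: B3LYP-D3(BJ)/def2-SVP; an ideal gas, 298.15 K, 1 atm; barriers count from the reactant at its lowest located minimum. Added here are the changes in zero-point energy and thermal enthalpy and the entropy term, which is minus the temperature times the change in entropy. A correction of -2.0 kcal/mol leads from 14.0 kcal/mol in electronic energy to 12.0 kcal/mol in free energy. By itself the entropy term is -0.3 kcal/mol: on one molecule's way to the saddle point, translation and nearly all rotation stay as they were. 163 reactions counted for the class: a median correction of -1.9 kcal/mol, four in five between -2.2 kcal/mol and -1.5 kcal/mol; here it lies inside that range. What to try on a further reaction of the class: take off 1.9 kcal/mol, allow a margin of 0.4 kcal/mol; at least four cases in five stayed inside that. For this reaction the median correction gives 12.1 kcal/mol, the computed barrier 12.0 kcal/mol: a gap of 0.1 kcal/mol, inside the margin.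

How often such an estimate holds was counted on some computed cases of the class; for further cases it may hold less often.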